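A: The bonds to make and break come straight from the drawing: in `C[C:1]([CH3:3])=[C:6](C)[CH-:10][N+:2]#[C:5]C1OCCO1>>C[C:1](=[CH2:3])/[C:6](C)=[CH:10]\[N:2]=[CH:5]\C1OCCO1`, H3-C5 forms and H3-C3 breaks.

B: Where does H3 start out?

A: On C3, one of the two methyl carbons on C1. C1 is double-bonded to C6, which carries a further methyl group and is joined to C10. C10 bears the formal negative charge and is bonded to N2, which bears the formal positive charge. C5 is the nitrile carbon, and it carries the five-membered ring with its two oxygens.

B: And on the other side of the arrow?

A: The former H3 sits on C5. C3-C1 rises to a double bond, C1-C6 drops to a single bond, C6-C10 rises to a double bond, and N2-C5 drops from a triple to a double bond. The formal charges on C10 and N2 are gone.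

B: What do we call the step?

A: The step drawn here, read from left to right, is a [1,6] shift of hydrogen from a methyl group, cis to the dipole on the far carbon of the vinyl group, to the nitrile carbon of a C-vinyl nitrile ylide, giving a 2-azatriene.

B: Then we need the path. What do the numbers mean?

A: For everything that comes, unless something else is named, an energy here is an electronic energy at B3LYP-D3(BJ)/def2-SVP in the gas phase and a barrier is counted from the minimum at the reactant end of the path. As for the bonds, bond orders are Wiberg bond orders in the IAO basis and charges are IAO charges. The path has a single stage.

B: Where does H3 stand between C3 and C5 at the opening point of the stretch?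

A: In the calculation, the point at 6% of the stretch of the path in which the bonds change has an electronic energy at B3LYP-D3(BJ)/def2-SVP in the gas phase of 4.5 kcal/mol above the minimum at the reactant end of the path, with 2.01 Å for H3-C5 (bond order 0.06), 1.12 Å for H3-C3 (0.88).

B: Where does the transition state lie?

A: The transition state is reached at 56% of the stretch of the path in which the bonds change. For H3, between C3 and C5, the point at 56% of the stretch of the path in which the bonds change has an electronic energy at B3LYP-D3(BJ)/def2-SVP in the gas phase of 10.0 kcal/mol above the minimum at the reactant end of the path, with 1.41 Å for H3-C5 (bond order 0.39), 1.30 Å for H3-C3 (0.53).

B: How high is the barrier to that point?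

A: The climb comes out as a 10.0 kcal/mol barrier at B3LYP-D3(BJ)/def2-SVP in the gas phase, in electronic energy, above the minimum at the reactant end of the path. Beside it, the calculation places a 13.5 kcal/mol barrier at ωB97M-V/def2-TZVP//B3LYP-D3(BJ)/def2-SVP in the gas phase, in electronic energy, above the minimum at the reactant end of the path.

B: Is the transition state early, central or late?

A: At the transition state the two forming and breaking bonds stand, on average, at 43% of their change in bond order; under 40% counts as early and over 60% as late, so it is central; the per cent of the stretch measures something else, the place on the way.

B: How far is it from the top to the product end?

A: From the point at 56% of the stretch of the path in which the bonds change, the energy has 28.0 kcal/mol yet to fall to the minimum at the product end of the path. The step has a reaction energy of -18.0 kcal/mol at B3LYP-D3(BJ)/def2-SVP in the gas phase, in electronic energy, between the minima at the two ends of the path.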